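`O=[C:5]=[CH2:4].C[C:1]#[C:7]c1ccco1`

Bonds to make and to unmake between C4, C5, C1 and C7, read from the drawing: `O=[C:5]=[CH2:4].C[C:1]#[C:7]c1ccco1>>C[C:1]1=[C:7](c2ccco2)[C:5](=O)[CH2:4]1`. As drawn, from left to right, this step is a [2+2] cycloaddition of a ketene with an alkyne to a cyclobutenone. The left side has two separate molecules. The ketene `O=[C:5]=[CH2:4]` has C4 as its methylene end and C5 as the carbon that carries the oxygen, with C4-C5 drawn as a double bond. The alkyne `C[C:1]#[C:7]c1ccco1` has its triple bond between C1 and C7. C1 carries a methyl group. C7 carries a furan ring, attached through the ring carbon next to the ring oxygen. Of the four reacting atoms, C4 is the one with hydrogens, two of them. The right side has one molecule, the cyclobutenone `C[C:1]1=[C:7](c2ccco2)[C:5](=O)[CH2:4]1`, built on a four-membered carbon ring. Two bonds are new on the product side: C4-C1 joins the methylene carbon of the ketene to the methyl-bearing alkyne carbon, and C5-C7 joins the oxygen-bearing carbon of the ketene to the furan-bearing alkyne carbon. No connection between atoms is lost outright as drawn. C4-C5 drops to a single bond, and C7-C1 drops to a double bond. The furan ring stands on the ring carbon next to the carbonyl group, and the methyl group stands on the ring carbon next to the methylene group. In this class two molecules become one; a single level serves throughout, B3LYP-D3(BJ)/def2-SVP in the gas phase, for geometries and harmonic frequencies too; the two reaction energies told here are taken between the separate, relaxed molecules of the two sides, as the product side's energy less the reactant side's. The electronic reaction energy of this step, -45.0 kcal/mol, becomes -40.0 kcal/mol with zero-point energy: the correction amounts to +5.0 kcal/mol. The correction is a change in zero-point energy, the energy that every vibration keeps even at absolute zero: one molecule made from two has more vibrations than the two had together. Taking every class together, over 22,029 computed steps in which two molecules become one, none larger than 28 non-hydrogen atoms, the middle one of the corrections is +4.5 kcal/mol; four in five stay between +3.4 kcal/mol and +5.6 kcal/mol; for a step whose class is not counted, that gives: electronic reaction energy plus 4.5 kcal/mol, margin 1.1 kcal/mol. That margin comes from the classes counted, most of them cycloadditions, and holds less often outside them. Narrowed to this class (76 counted steps) the median correction is +4.0 kcal/mol and four in five fall between +3.5 kcal/mol and +5.2 kcal/mol; the step told here stands inside that range. The class's rule gives a further step's reaction energy with zero-point energy as its electronic reaction energy plus 4.0 kcal/mol, give or take 1.2 kcal/mol (how far that range reaches from its median); it is the correction's spread that the margin measures: how accurate the reaction energy is at this level is another matter. Here the rule by the count of molecules yields -40.5 kcal/mol and the calculation -40.0 kcal/mol: a gap of 0.5 kcal/mol, inside that rule's margin of 1.1 kcal/mol. Worked with the class's median, -45.0 kcal/mol plus 4.0 kcal/mol comes to -41.0 kcal/mol, 1.0 kcal/mol from the computed -40.0 kcal/mol, inside the class's margin of 1.2 kcal/mol; on this step the rule by the count of molecules is the closer of the two.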